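Which bonds have to be made and which broken in this step, `C[CH:9]=[O:5].C=[N:2][C:1](C)(C)C>>C=[N:2][CH:9](C)[O:5][C:1](C)(C)C`? By its class are meant the steps of two public data sets, computed anew, that share its pattern of bonds formed, broken and changed in order between the same elements. Two bonds form here, N2-C9 and C1-O5, and one breaks, C1-N2. The fourth change is at C9-O5, which drops to a single bond.

Now look at the two molecules you start from. One is acetaldehyde, `C[CH:9]=[O:5]`. C9 is its carbonyl carbon: it bears a methyl group and a hydrogen, and it is doubly bonded to O5. O5 has no other neighbour. The other molecule is an imine, `C=[N:2][C:1](C)(C)C`. N2 is doubly bonded to a methylene carbon and singly bonded to C1. And what is C1? It is the quaternary carbon of a tert-butyl group, so it carries three methyl groups and no hydrogen.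

What has to happen at each reacting atom? N2 gives up C1 and takes C9 in its place, while O5 takes up C1. The tert-butyl group therefore passes from nitrogen to oxygen, and the double bond from N2 to the methylene carbon stands in both the imine and the product as drawn. How many atoms make up the ring at the saddle point? Four: N2, C9, O5 and C1 are the reacting atoms, and they form a ring of four atoms there.

And what is new in the product, `C=[N:2][CH:9](C)[O:5][C:1](C)(C)C`? C9 now bears N2 and O5 beside its methyl group and its hydrogen, and O5 links C9 to the tert-butyl group.

Electronic energies in the gas phase, barriers from the separated molecules; both levels on geometries from B3LYP-D3(BJ)/def2-SVP. The barrier of this step: 62.7 kcal/mol at B3LYP/def2-SVP; 56.4 kcal/mol at B3LYP-D3(BJ)/def2-SVP; the move, -6.3 kcal/mol. Over 121 steps of the class, computed alike, that change has a median of -5.4 kcal/mol; its middle eight tenths run from -7.3 kcal/mol to -4.1 kcal/mol: this step lies inside that span. Add the class's median to a barrier at B3LYP/def2-SVP: in eight of ten or more of these steps the sum lay within 1.9 kcal/mol of the barrier at B3LYP-D3(BJ)/def2-SVP; on a next step of the class allow for as much. For this step too the sum came within the allowance: 57.3 kcal/mol, 0.9 kcal/mol from its barrier at B3LYP-D3(BJ)/def2-SVP; with nothing added the two barriers lie 6.3 kcal/mol apart; this step is itself among the 121 steps counted.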